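How far along its path does the saddle point of the step `COC(=O)[N-:8]/[N+:6](C)=[N:9]/C.COC[C:4]#[CH:2]>>COC[C:4]1=[CH:2][N:9](C)[N:6](C)[N:8]1C(=O)OC` lie, and where does that stand among the steps of its class?

Two bonds have to be made, N9-C2 and N8-C4. N9-N6 drops to a single bond, and C2-C4 drops to a double bond. The step drawn here, read from left to right, is a 1,3-dipolar cycloaddition of an azimine to an alkyne.

The left-hand partner is the azimine, an open chain of three nitrogen atoms: N8, N6 and N9. As drawn, N6 carries a formal positive charge and N8 a formal negative charge. N6 and N9 share a double bond, while N6 and N8 share a single bond. Each nitrogen bears one group. N8 bears a methoxycarbonyl group, attached through its carbonyl carbon, and N6 and N9 each bear a methyl group. The two ends of the chain therefore differ: one carries a carbonyl group next to the reacting nitrogen, and the other a methyl group.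

The right-hand partner is the alkyne, whose triple bond joins C2 and C4. C2 is the terminal carbon and bears a hydrogen atom. C4 bears a methoxymethyl group, attached through its methylene carbon, and the ether oxygen stands one atom further out. The two ends of the alkyne differ as well.

The new bonds pair these ends in one particular way. N9, the methyl-bearing end of the chain, joins C2, the hydrogen-bearing end of the alkyne. N8, the end with the methoxycarbonyl group, joins C4, the end with the methoxymethyl group. No bond breaks outright in this step. N6-N8 is drawn as a single bond on both sides of the arrow.

In the drawn product, C4, C2, N9, N6 and N8 make a five-membered ring, and the formal charges are gone. Every substituent stays on its atom. The methoxycarbonyl group on N8 and the methoxymethyl group on C4 now stand on neighbouring ring atoms, and the hydrogen on C2 neighbours the methyl group on N9. The methyl group on N6 stands between the two other nitrogens.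

At the saddle point, the reacting atoms N8, N6, N9, C2 and C4 form a ring of five atoms.

Counted from the complex of the two partners, the energies are electronic, at B3LYP-D3(BJ)/def2-SVP in the gas phase; how far a bond has come is measured by the share made of its change in Wiberg bond order from end to end of the path. 12.2 kcal/mol is the barrier, -50.3 kcal/mol the reaction energy. The saddle point in numbers: N9-C2 2.10 Å (bond order 0.35) and N8-C4 2.26 Å (bond order 0.26). 29%: so far, on the mean, the two forming bonds have come at the saddle point; over 158 steps of the class, computed alike, the median is 30%, and the middle eight tenths run from 28% to 32%: this step lies at the lower edge of that span, within a point of its end. Up to a reaction energy of -51.5 kcal/mol, their median, these steps make up the more downhill half, with saddle points at a median of 29%; the other half at 30%: within a point of each other: in this class the two halves do not part; this step is of the less downhill half. Three classes, computed alike and ordered by their median reaction energies, each with that median and, behind it, the median of how far the bonds have come at its saddle points: this step's own class, 158 steps: -51.5 kcal/mol, 30%; 174 steps of the kind a 6 pi electrocyclic ring closure: -22.7 kcal/mol, 40%; 210 steps of the kind an electrocyclic ring opening of a cyclobutene: -9.5 kcal/mol, 45%. In this step's class the bonds have come within 2 points of the class's median in eight of ten or more of the steps: so much to allow for on a next step of the class.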